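Which groups sit on the reacting atoms of `[CH:1]#[N+:9][CH2-:8].CC(=O)O[CH:6]=[C:4](C)C>>CC(=O)O[C@H:6]1[CH:1]=[N:9][CH2:8][C:4]1(C)C`? The step drawn here, read from left to right, is a 1,3-dipolar cycloaddition of a nitrile ylide to an alkene.

Take the nitrile ylide `[CH:1]#[N+:9][CH2-:8]` and you will see a chain of three heavy atoms with only hydrogens as substituents. C1 carries one hydrogen and a triple bond to N9. N9, in the middle, carries the formal plus charge. C8, a methylene end, carries the formal minus charge.

What about the alkene `CC(=O)O[CH:6]=[C:4](C)C`? Its double bond runs between C6 and C4, and you can see at once that its two ends differ. C6 bears one hydrogen and the single-bonded oxygen of an ester group. C4 bears two methyl groups and has no hydrogen at all.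

Which bonds must change? Two bonds form, and each joins an end of the nitrile ylide to an end of the alkene. C1-C6 forms between the ylide carbon with the lone hydrogen and the alkene carbon with the oxygen. C8-C4 forms between the methylene end and the alkene carbon with the two methyl groups. C6-C4 drops to a single bond. The ester group takes no part in these changes, and you will find it intact on C6.

So what is new in `CC(=O)O[C@H:6]1[CH:1]=[N:9][CH2:8][C:4]1(C)C`? You now have a five-membered ring of C1, N9, C8, C4 and C6, its one double bond lies between C1 and N9, and the formal charges are gone. C6 is a stereocentre, with its hydrogen, the ester oxygen and two ring carbons. C4 is a ring carbon with both methyl groups.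

B3LYP-D3(BJ)/def2-SVP, gas phase, for energies, geometries and harmonic frequencies alike; in this class two molecules meet at the saddle point, and both barriers count from the separated molecules. Added here is the change in zero-point energy, the energy that a molecule's vibrations keep even at absolute zero. In electronic energy 8.8 kcal/mol, with zero-point energy 10.2 kcal/mol: this reaction's correction comes to +1.4 kcal/mol. 104 reactions counted for the class: a median correction of +1.4 kcal/mol, four in five between +1.0 kcal/mol and +1.6 kcal/mol. For a further reaction of the class: its electronic barrier plus 1.4 kcal/mol, margin 0.4 kcal/mol: enough in at least four of five counted reactions. For this reaction the sum is 10.2 kcal/mol, the computed barrier 10.2 kcal/mol: a gap of 0.0 kcal/mol, inside the margin.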